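`[OH:6][CH3:7].C[C:2](C)=[CH:3]N`

I start with the ring in which the bonds change. At the saddle point the reacting atoms form a ring of six: C2, C3, H6, O6, C7, H7. I trace it once to be sure. C2 is joined to C3, C3 reaches for H6, H6 sits on O6, O6 is bonded to C7, C7 carries H7, and H7 reaches back to C2. The ring is complete.

Now the molecules. One is `[OH:6][CH3:7]`. The other is `C[C:2](C)=[CH:3]N`. In it C2 carries two methyl groups, and C3 carries the amino group and one hydrogen.

What must happen? Two hydrogens leave one molecule and land on the other. O6-H6 breaks. H6-C3 forms. C7-H7 breaks. H7-C2 forms. That makes two bonds broken and two bonds formed. The rest is bookkeeping. C7-O6 rises to a double bond. C2-C3 drops to a single bond. I am left with `C=O` and `CC(C)CN`. I commit to that as the step: `[OH:6][CH3:7].C[C:2](C)=[CH:3]N>>[O:6]=[CH2:7].C[CH:2](C)[CH2:3]N`.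

The saddle point and the minima on both sides were optimised at B3LYP-D3(BJ)/def2-SVP. The other levels are single points on those structures.

My questions are these. How high is the barrier at the geometry's own level? What do the other two levels give for it? Where does the reaction energy lie at each? And how far does each barrier stand from the first one?

I need a convention before any energy: energies are given in electronic energy at B3LYP-D3(BJ)/def2-SVP in the gas phase, unless something else is named, and a barrier is counted from the separated molecules.

Barriers come first. For the hydrogen transfer through this ring the calculation finds a barrier of 34.6 kcal/mol in electronic energy above the separated molecules at B3LYP-D3(BJ)/def2-SVP in the gas phase. The next level gives a barrier of 44.7 kcal/mol in electronic energy above the separated molecules at M06-2X/def2-TZVP//B3LYP-D3(BJ)/def2-SVP in the gas phase. The third level yields a barrier of 43.6 kcal/mol in electronic energy above the separated molecules at ωB97M-V/def2-TZVP//B3LYP-D3(BJ)/def2-SVP in the gas phase.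

Now the two sides of the step. I begin with a reaction energy in electronic energy between the separate, relaxed molecules of the two sides at B3LYP-D3(BJ)/def2-SVP in the gas phase that comes to -2.2 kcal/mol. Next I have a reaction energy in electronic energy between the separate, relaxed molecules of the two sides at M06-2X/def2-TZVP//B3LYP-D3(BJ)/def2-SVP in the gas phase that comes to 0.0 kcal/mol. Then comes a reaction energy in electronic energy between the separate, relaxed molecules of the two sides at ωB97M-V/def2-TZVP//B3LYP-D3(BJ)/def2-SVP in the gas phase that comes to -2.1 kcal/mol.

Only the shifts remain, in the same order of levels. For this saddle point, going from B3LYP-D3(BJ)/def2-SVP to M06-2X/def2-TZVP//B3LYP-D3(BJ)/def2-SVP, in electronic energy in the gas phase, raises the barrier, counted from the separated molecules, by 10.0 kcal/mol. Likewise, going from B3LYP-D3(BJ)/def2-SVP to ωB97M-V/def2-TZVP//B3LYP-D3(BJ)/def2-SVP, in electronic energy in the gas phase, raises the barrier, counted from the separated molecules, by 9.0 kcal/mol.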